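Two ring openings of a cyclobutenone begin from the same connectivity and break the same bond, and they part in the geometry of the alkene that they leave behind. The E-alkene path is drawn as `C[C@H:3]1[C:1](=O)[CH:2]=[C:7]1c1ccco1>>C/[CH:3]=[C:7](/c1ccco1)[CH:2]=[C:1]=O`, and the Z-alkene path as `C[C@@H:3]1[C:1](=O)[CH:2]=[C:7]1c1ccco1>>C/[CH:3]=[C:7](\c1ccco1)[CH:2]=[C:1]=O`. Both starting drawings show a four-membered ring of carbon atoms that holds a ketone carbon, a ring alkene and a saturated carbon with a methyl group, and a furan ring stands on one alkene carbon. The two drawings are mirror images that differ in the configuration at the one stereocentre, but either enantiomer can take either path.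

In the labels, C1 is the ketone carbon, C2 and C7 are the ring alkene carbons, and C3 carries the methyl group. The furan ring stands on C7, and C3 is bonded to both C1 and C7. On each path C1-C3 breaks and the ring opens to a chain. C1-C2 rises to a double bond, and C1 becomes the central carbon of a ketene. C7-C3 rises to a double bond, and C2-C7 drops to a single bond. The oxygen stays on C1, the methyl group stays on C3, and the furan ring stays on C7. In the products C3 is an alkene carbon and the stereocentre is gone. The products are `C/[CH:3]=[C:7](\[CH:2]=[C:1]=O)c1ccco1` and `C/[CH:3]=[C:7](/[CH:2]=[C:1]=O)c1ccco1`, and their names record the geometry about C7-C3.

That leaves several open questions. Where along each path does the transition state stand? How high is each barrier, and which path has the smaller one? Do the two transition states differ at the breaking bond or at its two end atoms? How do the two ketene products compare in energy with their starting rings?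

By bond order is meant the Wiberg bond order in the IAO basis, by charge the IAO charge, at B3LYP-D3(BJ)/def2-SVP. As for the place of the saddle point on each route, the transition state is central in both paths. The setting, unless another is named: electronic energy, ωB97M-V/def2-TZVP//B3LYP-D3(BJ)/def2-SVP, the gas phase, with a barrier measured from the minimum at the reactant end of the path. For the two barriers, going from the E-alkene path to the Z-alkene path lowers the barrier in electronic energy above the minimum at the reactant end of the path at ωB97M-V/def2-TZVP//B3LYP-D3(BJ)/def2-SVP in the gas phase by 3.6 kcal/mol, from 31.5 kcal/mol to 27.9 kcal/mol. Between the two routes, the Z-alkene path is favoured over the E-alkene path, of the paths computed.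

Attention then turns to the breaking bond and its two end atoms. Here the two paths are about the same in the C1-C3 distance, the charge on C1 and the charge on C3, all at the transition state.

Next come the two ends of each path. In the calculation, the reaction energy in electronic energy between the minima at the two ends of the path at ωB97M-V/def2-TZVP//B3LYP-D3(BJ)/def2-SVP in the gas phase on the Z-alkene path, 3.2 kcal/mol, is higher than that on the E-alkene path, 1.2 kcal/mol.

The barriers can also be read at the level of the geometries. The E-alkene path has a barrier of 28.8 kcal/mol in electronic energy above the minimum at the reactant end of the path at B3LYP-D3(BJ)/def2-SVP in the gas phase on the E-alkene path. The Z-alkene path has a barrier of 25.0 kcal/mol in electronic energy above the minimum at the reactant end of the path at B3LYP-D3(BJ)/def2-SVP in the gas phase on the Z-alkene path.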